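`COC[C:4](=[O:7])[N:5](C)[SiH:9](C)C`

In the reactant, N5 carries three groups: a methyl group, the carbonyl carbon C4, and the silicon atom Si9, which itself bears one hydrogen and two methyl groups. C4 holds a double bond to O7, a single bond to N5, and a methoxymethyl group joined through its methylene carbon. The reaction as drawn is `COC[C:4](=[O:7])[N:5](C)[SiH:9](C)C>>COC/[C:4]([O:7][SiH:9](C)C)=[N:5]\C`. As drawn, from left to right, this step is a 1,3-shift of a silyl group from nitrogen to oxygen.

N5, C4 and O7 form a chain of three atoms, and Si9 stands on one end of that chain in the reactant and on the other end in the product. Si9-O7 forms and Si9-N5 breaks. N5-C4 rises to a double bond, and C4-O7 drops to a single bond. C4 has three neighbours in both structures: O7, N5 and the methylene carbon. Si9 has four neighbours in both structures as well: two methyl carbons, a hydrogen, and then N5 on the left or O7 on the right. The methyl group on N5 stays in place, and the methoxymethyl group stays on C4. No ring is drawn on either side.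

What can be expected from these structures? The forecaster pictured silicon bridged between N5 and O7 and pentacoordinate at the transition state. The lone pair on O7 should attack silicon while Si9-N5 lengthens. The forecaster reasoned that silicon tolerates such a hypervalent arrangement readily, and it thought that this should ease the barrier. The forecaster expected the methoxymethyl group on C4 to weaken O7 as a donor a little and to raise the barrier slightly. The forecaster reasoned that the contact to O7 would have to develop before the bond to N5 could be released, and it expected Si9-O7 to change ahead of Si9-N5. The forecaster judged that making and breaking would overlap extensively in the bridged arrangement, and it concluded that the transition state would be central. The whole path should run in one stage through a single saddle point with no intermediate.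

Following the path takes two conventions. Barriers are counted from the minimum at the reactant end of the path; unless something else is named they are given in electronic energy, in the gas phase, at B3LYP-D3(BJ)/def2-SVP. Charges are IAO charges and bond orders are Wiberg bond orders in the IAO basis.

Silicon is the atom to watch on the way up, with one contact to O7 and one to N5. 26% into the stretch of the path in which the bonds change, the electronic energy at B3LYP-D3(BJ)/def2-SVP in the gas phase stands at 13.3 kcal/mol above the minimum at the reactant end of the path; Si9-O7 is 2.18 Å long (bond order 0.25), Si9-N5 is 1.91 Å long (0.61).

Where does the transition state lie? The transition state lies at 42% of the stretch of the path in which the bonds change. The blind forecast that the transition state would be central holds: judged by how far the bond changes have come, the transition state is central.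

How high does the saddle point stand? The calculation gives a barrier of 15.6 kcal/mol in electronic energy above the minimum at the reactant end of the path at B3LYP-D3(BJ)/def2-SVP in the gas phase. Beside it stands a barrier of 13.9 kcal/mol in electronic energy above the minimum at the reactant end of the path at ωB97M-V/def2-TZVP//B3LYP-D3(BJ)/def2-SVP in the gas phase. As for the height, the blind forecast of 24.0 kcal/mol for the barrier in electronic energy above the minimum at the reactant end of the path at B3LYP-D3(BJ)/def2-SVP in the gas phase was 8.4 kcal/mol too high.

Do the two bonds at silicon change together or one after the other? Si9-O7 reaches half of its change at 38% of the stretch of the path in which the bonds change, and Si9-N5 reaches half of its change at 48% of that stretch. The blind forecast that Si9-O7 would change before Si9-N5 along the path has the numbers leaning in its favour: they put Si9-O7 ahead, though not by enough on every measure for a firm call.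

The shape of the whole path comes next: the forecast that the path would run in one stage does not hold: the path runs in two stages through a single transition state, with no minimum between them.

The two contacts of silicon deserve one more look, now beyond the saddle point. 99% into the stretch of the path in which the bonds change, the electronic energy at B3LYP-D3(BJ)/def2-SVP in the gas phase stands at 6.5 kcal/mol above the minimum at the reactant end of the path; Si9-O7 is 1.75 Å long (bond order 0.69), Si9-N5 is 2.62 Å long (0.09). At 99% of that stretch the path is not yet at its end: the energy there lies 2.3 kcal/mol above the minimum at the product end of the path. The step has a reaction energy in electronic energy between the minima at the two ends of the path at B3LYP-D3(BJ)/def2-SVP in the gas phase that comes to 4.2 kcal/mol.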